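`O=[C:9]=[CH:8]F.CC(C)(C)OC[CH:2]=[O:5]>>CC(C)(C)OC[C@H:2]1[C@@H:8](F)[C:9](=O)[O:5]1`

`O=[C:9]=[CH:8]C(F)(F)F.CC(C)(C)OC[CH:2]=[O:5]>>CC(C)(C)OC[C@@H:2]1[C@H:8](C(F)(F)F)[C:9](=O)[O:5]1`

Read from left to right, both reactions drawn here are of one class: each is a [2+2] cycloaddition of a ketene with a carbonyl compound to a beta-lactone.

The aldehyde stays the same in the fluoro member and the trifluoromethyl member: `CC(C)(C)OC[CH:2]=[O:5]`, with a tert-butoxy group on the methylene next to the carbonyl carbon C2, whose oxygen is O5. The ketene skeleton stays the same as well. C9 is the middle carbon of the ketene, double-bonded to its own oxygen and to C8, and C8 carries one hydrogen and the varied group.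

The bond changes are shared by both reactions. Two bonds form: C8-C2 joins the end carbon of the ketene to the aldehyde carbon, and C9-O5 joins the middle ketene carbon to the aldehyde oxygen. C8-C9 drops to a single bond, and C2-O5 drops to a single bond.

The one thing changed is the group on C8. In the fluoro member, `O=[C:9]=[CH:8]F`, it is a single fluorine atom; in the trifluoromethyl member, `O=[C:9]=[CH:8]C(F)(F)F`, it is a trifluoromethyl group, attached through its carbon. Either way the group sits directly on a reacting atom, the carbon that takes on the new bond C8-C2.

Each product holds a four-membered ring. Its atoms run C2, C8, C9, O5 and back to C2, with C9 keeping its outer oxygen as the lactone carbonyl. The tert-butoxymethyl arm stays on C2 and the varied group stays on C8: `CC(C)(C)OC[C@@H]1OC(=O)[C@@H]1F` for the fluoro member, `CC(C)(C)OC[C@H]1OC(=O)[C@H]1C(F)(F)F` for the trifluoromethyl member.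

Every barrier below is computed at B3LYP-D3(BJ)/def2-SVP in the gas phase; which barrier is the lower is said only for gaps over 1.0 kcal/mol; the zero of both barriers is the separated molecules; one set of geometries, from B3LYP-D3(BJ)/def2-SVP, serves both kinds of energy, and the harmonic frequencies come from there too; 298.15 K and 1 atm, ideal gas, are the conditions of the free energies; two freely moving molecules have become one body at the saddle point, which trades translation and rotation for vibration, and the free energy counts this trade where the electronic energy does not.

In electronic energy one finds a barrier of 6.6 kcal/mol for the fluoro member and of 18.4 kcal/mol for the trifluoromethyl member; between the two lies a gap of 11.8 kcal/mol, the fluoro member being the lower.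

For the fluoro member the barrier in free energy is 21.1 kcal/mol, for the trifluoromethyl member it is 32.7 kcal/mol: the fluoro member has the lower barrier, by 11.6 kcal/mol.

From electronic energy to free energy the fluoro member's barrier moves by +14.5 kcal/mol and the trifluoromethyl member's by +14.3 kcal/mol; the gap, the trifluoromethyl member's barrier less the fluoro member's, goes from +11.8 kcal/mol to +11.6 kcal/mol: a move of 0.2 kcal/mol.

Taking the counted pairs of the class together, 461 pairs of 357 reactions, a gap moves by 0.3 kcal/mol in the median where a barrier moves by 14.1 kcal/mol (sizes alone), and by 0.8 kcal/mol or less in eight pairs of ten; among the 338 pairs with a called gap in electronic energy the order is the same in free energy for 325, the other way round for none and too close to call for 13; the count takes in this pair too.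

Turning to a further pair of the class, carry the gap over from electronic energy to free energy unchanged and allow 0.8 kcal/mol, which covers eight cases of ten; the barriers themselves move at least twice as far: 14.1 kcal/mol in the median against 0.3 kcal/mol; the 0.8 kcal/mol comes from the spread of the gaps' moves and says nothing of the error of the harmonic treatment.

This pair's own move of the gap, 0.2 kcal/mol, lies within the 0.8 kcal/mol that covers eight cases of ten; the pair's order holds: the fluoro member has the lower barrier in electronic energy and in free energy.

How often such an estimate holds was counted on some computed cases of the class; for further cases it may hold less often.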